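Start with what sits on the ring of `COC(=O)[c:9]1[cH:5][cH:2]oc(=O)[cH:8]1`. C2 carries a hydrogen and is bonded to the ring oxygen. C8 carries a hydrogen and is bonded to the ring carbonyl carbon. C9 stands beside C8 and carries the methyl ester, and C5 lies between C9 and C2. In `C[C:3]#[C:1]C` each of the two alkyne carbons, C1 and C3, carries a methyl group. The step as drawn is `COC(=O)[c:9]1[cH:5][cH:2]oc(=O)[cH:8]1.C[C:3]#[C:1]C>>COC(=O)[C:9]1=[CH:5][C@@H:2]2OC(=O)[C@H:8]1[C:3](C)=[C:1]2C`. As drawn, from left to right, this step is a Diels-Alder reaction of a 2-pyrone with an alkyne. Two bonds form, C8-C3 and C2-C1. The product shows a double bond between C1 and C3 and another at C9-C5.

The forecaster reasoned that one transition state would be involved and that nothing would leave at this stage, so it expected a path in one stage. The forecaster thought the alkyne would offer no difference between C1 and C3. It expected any difference to come from the ring. The forecaster judged C2 the stronger acceptor end of the ring and C8 the weaker one. It expected C2-C1 to form ahead of C8-C3. The forecaster reasoned that the barrier would have to pay for disrupting the stabilised ring and that the methyl-capped alkyne would give no help. The forecaster pictured a transition state midway between the complex and the product.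

For the figures that come now, what follows is electronic energy at B3LYP-D3(BJ)/def2-SVP in the gas phase wherever nothing else is named, with each barrier counted from the complex of the two partners. The bond orders are of Wiberg's kind, in the IAO basis and the charges are IAO charges. The bonds to watch on the climb are C8-C3 and C2-C1. 26% into the stretch of the path in which the bonds change, the electronic energy at B3LYP-D3(BJ)/def2-SVP in the gas phase stands at 22.6 kcal/mol above the complex of the two partners; C8-C3 is 2.39 Å long (bond order 0.17), C2-C1 is 2.39 Å long (0.17).

Where does the transition state lie? The transition state lies at 41% of the stretch of the path in which the bonds change. The blind forecast that the transition state would be central does not hold: the two forming bonds have made 33% of their change in bond order at the transition state, on average: by that measure (under 40% early, over 60% late) it is early; where it lies on the way, in per cent of the stretch, is another measure.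

How high is the top of the climb? The calculation finds a 27.2 kcal/mol barrier in electronic energy above the complex of the two partners at ωB97M-V/def2-TZVP//B3LYP-D3(BJ)/def2-SVP in the gas phase. The path's own profile has a 25.1 kcal/mol barrier in electronic energy above the complex of the two partners at B3LYP-D3(BJ)/def2-SVP in the gas phase. The blind forecast of 27.0 kcal/mol for the barrier in electronic energy above the complex of the two partners at B3LYP-D3(BJ)/def2-SVP in the gas phase lies 1.9 kcal/mol over the calculated value and counts as a hit.

What of the sequence at C2-C1 and C8-C3? C2-C1 is half changed at 52% of the stretch of the path in which the bonds change, and C8-C3 is half changed at 53% of that stretch. The blind forecast that C2-C1 would change before C8-C3 along the path stays open: the calculation does not settle it. On the shape of the path, the forecast that the path would run in one stage holds: along the path the bonds change in one stage.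

Past the top, C8 and C2 are still the atoms to watch. 73% into the stretch of the path in which the bonds change, the electronic energy at B3LYP-D3(BJ)/def2-SVP in the gas phase stands at 6.4 kcal/mol above the complex of the two partners; C8-C3 is 1.91 Å long (bond order 0.72), C2-C1 is 1.84 Å long (0.77). The point at 73% of that stretch is not the path's end: its energy stands 36.8 kcal/mol above the minimum at the product end of the path. The calculation gives a reaction energy in electronic energy between the minima at the two ends of the path at B3LYP-D3(BJ)/def2-SVP in the gas phase that comes to -30.4 kcal/mol.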